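Question: for the reaction `C/[N+:4]([CH2-:5])=[CH:6]\C.C[C:8]#[C:2]CO>>C[N:4]1[CH2:5][C:8](C)=[C:2](CO)[C@H:6]1C`, how high is the barrier and where on the path does the transition state lie?

The ring in which the bonds change holds five atoms: C5, N4 and C6 come from `[CH2-:5]/[N+:4](C)=[CH:6]/C`, and C2 and C8 come from `C[C:8]#[C:2]CO`. In the molecule that brings three ring atoms, N4 carries a methyl group and a formal positive charge, C5 is a methylene end with a formal negative charge, and C6 carries a hydrogen and a methyl group and is drawn double to N4. In the other molecule a triple bond joins C2 and C8; C8 carries a methyl group and C2 a hydroxymethyl group.

The step drawn here, read from left to right, is a 1,3-dipolar cycloaddition of an azomethine ylide to an alkyne.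

Two bonds form, C6-C2 and C5-C8. C6-N4 drops to a single bond. C2-C8 is drawn triple on the left and double on the right. The product `C[C:8]1=[C:2](CO)[C@@H:6](C)[N:4](C)[CH2:5]1` therefore has a ring of five atoms in the sequence N4, C5, C8, C2, C6, with the double bond between C8 and C2. N4, C8 and C6 each keep their methyl group, C2 keeps the hydroxymethyl group, and C6 is now a stereocentre.

Unless the sentence names something else, read every energy as electronic energy at B3LYP-D3(BJ)/def2-SVP in the gas phase and every barrier as measured from the complex of the two partners. The bond orders are of Wiberg's kind, in the IAO basis and the charges are IAO charges.

Where on the path does the transition state lie? The transition state is reached at 25% of the stretch of the path in which the bonds change. How far have the bond changes come at the transition state? Judged by how far the bond changes have come at the transition state, 16% on average (under 40% early, over 60% late), the transition state is early; the per cent of the stretch says where it lies on the way, which is another measure.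

The atoms to look at on the path are C6 and C2, and C5 and C8, each pair a bond to be made: once 25% of the stretch of the path in which the bonds change lies behind, the electronic energy at B3LYP-D3(BJ)/def2-SVP in the gas phase has come to 2.1 kcal/mol above the complex of the two partners; C6-C2 measures 2.60 Å (bond order 0.15), C5-C8 measures 2.53 Å (0.18).

How high is the barrier? The calculation gives a barrier that comes to 2.1 kcal/mol in electronic energy above the complex of the two partners at B3LYP-D3(BJ)/def2-SVP in the gas phase. Beside it stands a barrier that comes to 3.0 kcal/mol in electronic energy above the complex of the two partners at ωB97M-V/def2-TZVP//B3LYP-D3(BJ)/def2-SVP in the gas phase.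

The path runs in one stage.

The pairs C6 with C2 and C5 with C8 are the ones to look at again: once 97% of the stretch of the path in which the bonds change lies behind, the electronic energy at B3LYP-D3(BJ)/def2-SVP in the gas phase has come to 54.9 kcal/mol below the complex of the two partners; C6-C2 measures 1.72 Å (bond order 0.89), C5-C8 measures 1.56 Å (0.96).

The path goes on beyond the point at 97% of that stretch: the energy there is still 22.0 kcal/mol above the minimum at the product end of the path. The whole step has a reaction energy of -76.9 kcal/mol in electronic energy between the minima at the two ends of the path at B3LYP-D3(BJ)/def2-SVP in the gas phase.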